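`C[C:2](C#N)=[N+:1]=[N-:8].CN(C)C(=O)[C:3]#[N:5]`

Let us start with the ring of five atoms in which the bonds change, C2, N1, N8, N5 and C3, and draw the reaction: `C[C:2](C#N)=[N+:1]=[N-:8].CN(C)C(=O)[C:3]#[N:5]>>CN(C)C(=O)[C:3]1=[N:5][N:8]=[N:1][C@@:2]1(C)C#N`. On the left, C2 carries a methyl group and a cyano group and is joined to N1, and N1 is joined to the terminal N8. In the other molecule, C3 is the carbon of a cyano group, bonded to N5, and it also carries the dimethylamide group. The step drawn here, read from left to right, is a 1,3-dipolar cycloaddition of a diazo compound to a cyano group. Two bonds form, C2-C3 and N8-N5, and the five atoms close to a ring. C2-N1 drops to a single bond, and C3-N5, drawn triple on the left, is drawn double on the right.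

How high is the saddle point on the way there? And when we say "the barrier", which number do we mean, and how far do the numbers for one saddle point spread?

We fix a convention: unless something else is named, an energy here is an electronic energy at ωB97M-V/def2-TZVP on geometries from B3LYP-D3(BJ)/def2-SVP in the gas phase and a barrier is counted from the separated molecules. In the calculation, the step has a barrier that comes to 16.7 kcal/mol in electronic energy above the separated molecules at ωB97M-V/def2-TZVP//B3LYP-D3(BJ)/def2-SVP in the gas phase.

We now go through the kinds of energy on one and the same saddle point. With the vibrations at their zero point, the saddle point carries a barrier that comes to 17.7 kcal/mol in electronic energy with zero-point energy above the separated molecules at ωB97M-V/def2-TZVP//B3LYP-D3(BJ)/def2-SVP in the gas phase. Enthalpy brings us to a barrier that comes to 17.0 kcal/mol in enthalpy above the separated molecules at ωB97M-V/def2-TZVP//B3LYP-D3(BJ)/def2-SVP in the gas phase. The enthalpy of activation is the heat content of the saddle point minus that of the separated molecules, with vibrations and pressure-volume work included. Free energy is the next column on the board, and the harmonic treatment gives a barrier that comes to 31.3 kcal/mol in free energy (harmonic, 1 atm) above the separated molecules at ωB97M-V/def2-TZVP//B3LYP-D3(BJ)/def2-SVP in the gas phase. Next, the low modes enter and give a barrier that comes to 31.8 kcal/mol in free energy (low modes after Grimme, 1 atm) above the separated molecules at ωB97M-V/def2-TZVP//B3LYP-D3(BJ)/def2-SVP in the gas phase. On the standard state, the board now holds a barrier that comes to 29.4 kcal/mol in free energy (harmonic, 1 M) above the separated molecules at ωB97M-V/def2-TZVP//B3LYP-D3(BJ)/def2-SVP in the gas phase and a barrier that comes to 29.9 kcal/mol in free energy (low modes after Grimme, 1 M) above the separated molecules at ωB97M-V/def2-TZVP//B3LYP-D3(BJ)/def2-SVP in the gas phase.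

Now we keep the structures and change the method of the energy. One set of structures, the saddle point and the minima on both sides as optimised at B3LYP-D3(BJ)/def2-SVP, gives a barrier in electronic energy above the separated molecules in the gas phase of 13.8 kcal/mol at B3LYP-D3(BJ)/def2-SVP, 16.7 kcal/mol at B3LYP-D3(BJ)/def2-TZVP, 15.7 kcal/mol at M06-2X/6-31G(d), 19.6 kcal/mol at M06-2X/def2-TZVP and 16.7 kcal/mol at ωB97M-V/def2-TZVP. We set each method against the geometry's own level. With B3LYP-D3(BJ)/def2-SVP as the reference, B3LYP-D3(BJ)/def2-TZVP//B3LYP-D3(BJ)/def2-SVP gives a barrier, counted from the separated molecules, that is 2.9 kcal/mol higher, in electronic energy in the gas phase. Next, with B3LYP-D3(BJ)/def2-SVP as the reference, M06-2X/6-31G(d)//B3LYP-D3(BJ)/def2-SVP gives a barrier, counted from the separated molecules, that is 1.9 kcal/mol higher, in electronic energy in the gas phase. Then, with B3LYP-D3(BJ)/def2-SVP as the reference, M06-2X/def2-TZVP//B3LYP-D3(BJ)/def2-SVP gives a barrier, counted from the separated molecules, that is 5.8 kcal/mol higher, in electronic energy in the gas phase.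

Last we place the molecules in a solvent continuum, by two models for each of two solvents. The barrier, counted from the separated molecules, rises by 3.8 kcal/mol on the way from the gas phase into a conductor-like polarizable continuum model of acetonitrile, at B3LYP-D3(BJ)/def2-SVP, in electronic energy, and the barrier, counted from the separated molecules, rises by 3.4 kcal/mol on the way from the gas phase into the SMD (solvation model based on density) continuum model of acetonitrile, at B3LYP-D3(BJ)/def2-SVP, in electronic energy. For the other solvent, the barrier, counted from the separated molecules, rises by 2.0 kcal/mol on the way from the gas phase into a conductor-like polarizable continuum model of toluene, at B3LYP-D3(BJ)/def2-SVP, in electronic energy, and the barrier, counted from the separated molecules, rises by 2.3 kcal/mol on the way from the gas phase into the SMD (solvation model based on density) continuum model of toluene, at B3LYP-D3(BJ)/def2-SVP, in electronic energy.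

Where does the step lead? We find a reaction energy of -2.9 kcal/mol in electronic energy between the minima at the two ends of the path at ωB97M-V/def2-TZVP//B3LYP-D3(BJ)/def2-SVP in the gas phase. We also find a reaction energy of 4.2 kcal/mol in electronic energy between the minima at the two ends of the path at B3LYP-D3(BJ)/def2-SVP in the gas phase.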